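`C[CH:1](C)/[C:8](N)=[C:2](\O)[CH3:3]`

A: Start with the bonds. C1-H1 breaks, C3-H3 breaks, and H1-H3 forms, so the two hydrogens leave as one molecule of dihydrogen. The whole step is `C[CH:1](C)/[C:8](N)=[C:2](\O)[CH3:3]>>C[C:1](C)=[C:8](N)[C:2](O)=[CH2:3].[H][H]`.

B: Where do these hydrogens sit in `C/C(O)=C(\N)C(C)C`?

A: H1 is the lone hydrogen on C1, the carbon that carries two methyl groups. H3 belongs to the methyl carbon C3. Between them lie C8, which bears the amino group, and C2, which bears the hydroxyl group.

B: And the carbon skeleton between them?

A: C1-C8 rises to a double bond. C8-C2 drops to a single bond. C3-C2 rises to a double bond. What remains is `C=C(O)C(N)=C(C)C`, beside `[H][H]`.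

B: So the reacting atoms are C1, C8, C2, C3, H3 and H1. What shape do they take at the saddle point?

A: There they form a ring of six atoms.

B: Now the energies. What is the convention?

A: For everything that comes now, the level is B3LYP-D3(BJ)/def2-SVP in the gas phase and the energies are given in electronic energy, unless something else is named; a barrier is counted from the minimum at the reactant end of the path. The saddle point and the minima on both sides were optimised at that level, and the other levels are single points on those structures.

B: Then two things are open. How high is the barrier at the geometry's own level? And by how much does the number differ at each of the other two levels?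

A: Take the shifts to begin with, one level after another. In electronic energy in the gas phase, the change from B3LYP-D3(BJ)/def2-SVP to M06-2X/def2-TZVP//B3LYP-D3(BJ)/def2-SVP raises the barrier, counted from the minimum at the reactant end of the path, by 8.6 kcal/mol.

B: And the second of the two?

A: In electronic energy in the gas phase, the change from B3LYP-D3(BJ)/def2-SVP to ωB97M-V/def2-TZVP//B3LYP-D3(BJ)/def2-SVP raises the barrier, counted from the minimum at the reactant end of the path, by 8.2 kcal/mol.

B: Now the barriers themselves, in the same order of levels.

A: The computed values stand side by side: with the saddle point and the minima on both sides kept as optimised at B3LYP-D3(BJ)/def2-SVP, the barrier in electronic energy above the minimum at the reactant end of the path in the gas phase comes to 75.5 kcal/mol at B3LYP-D3(BJ)/def2-SVP, 84.1 kcal/mol at M06-2X/def2-TZVP and 83.7 kcal/mol at ωB97M-V/def2-TZVP.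

B: What does the loss of dihydrogen cost from one end of the path to the other?

A: At the geometry's own level the calculation finds a 27.8 kcal/mol reaction energy in electronic energy between the minima at the two ends of the path at B3LYP-D3(BJ)/def2-SVP in the gas phase.

B: And the single points?

A: Next comes a 27.6 kcal/mol reaction energy in electronic energy between the minima at the two ends of the path at M06-2X/def2-TZVP//B3LYP-D3(BJ)/def2-SVP in the gas phase.

B: The remaining level?

A: It yields a 28.8 kcal/mol reaction energy in electronic energy between the minima at the two ends of the path at ωB97M-V/def2-TZVP//B3LYP-D3(BJ)/def2-SVP in the gas phase.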